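Look at the reaction as drawn, and begin with the groups on and next to the reacting atoms: `C[C@@:4]1(c2ccccc2F)[CH:6]=[CH:9][CH2:1]1>>C/[C:4](c1ccccc1F)=[CH:6]/[CH:9]=[CH2:1]`. As drawn, from left to right, this step is an electrocyclic ring opening of a cyclobutene. What is the reactant? It is a ring of four carbons, C4, C6, C9 and C1, with one double bond in the ring, between C6 and C9. What sits on these atoms? C4 carries two groups: a methyl group and a phenyl ring with a fluorine on the carbon ortho to the point of attachment. With C6 and C1 as its ring neighbours, C4 has four different substituents, and you see it drawn as a stereocentre with a defined configuration. Next to it, C6 carries one hydrogen, and so does C9. C1 is a methylene carbon, bonded to C9 and to C4.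

Which bond breaks? There is one: C4-C1, the single bond between the substituted carbon and the methylene carbon, and with it the ring opens. What happens to the other three ring bonds? C4-C6 rises to a double bond, C9-C1 rises to a double bond, and C6-C9 drops to a single bond. No bond forms between atoms that were unbonded in the reactant.

What do you have on the right? An open-chain diene with a methylene end at C1. C4 is now a stereocentre no longer: it bears the methyl group and the aryl ring on its new double bond to C6. That double bond is drawn with the methyl group trans to C9 and the aryl ring cis to C9. The methyl group, the aryl ring and its fluorine keep the bonds they have in the reactant.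

Counted from the reactant at its lowest located minimum: electronic energies, gas phase, geometries from B3LYP-D3(BJ)/def2-SVP throughout. The barrier of this step: 34.6 kcal/mol at B3LYP/def2-SVP; 34.0 kcal/mol at B3LYP-D3(BJ)/def2-SVP; the move, -0.6 kcal/mol. Of its class 208 steps are computed alike: for them that move has a median of -0.7 kcal/mol, and eight of ten lie between -1.0 kcal/mol and +0.1 kcal/mol: this step lies inside that span. In eight of ten or more of these steps the class's median, added to the barrier at B3LYP/def2-SVP, gave the barrier at B3LYP-D3(BJ)/def2-SVP to within 0.8 kcal/mol: on a next step of the class computed alike allow for that much. Tried on this step: 33.9 kcal/mol expected, 34.0 kcal/mol found at B3LYP-D3(BJ)/def2-SVP: off by 0.1 kcal/mol, inside the allowance.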